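Azide plus alkyne, notes for later. In `Fc1ccc([N:5]=[N+:3]=[N-:7])cc1` the fluorophenyl ring sits on N5, N3 is the central nitrogen, and N7 is the terminal one, with nothing on it. In `CO[C:8]#[C:1]C` the methoxy group sits on C8 and the methyl group on C1, the two ends of the triple bond. The two ends of the azide can meet the two ends of the alkyne in two ways, and a five-membered ring closes in both.

Now the fork. N5-C8 forms and N7-C1 forms in the methoxy-bearing carbon at substituted nitrogen path. That path ends in `CO[c:8]1[c:1](C)[n:7][n:3][n:5]1-c1ccc(F)cc1`, with the methoxy-bearing ring carbon next to the aryl-bearing nitrogen. N5-C1 forms and N7-C8 forms in the methoxy-bearing carbon at terminal nitrogen path. That one ends in `COc1nnn(-c2ccc(F)cc2)c1C`, with the methyl-bearing ring carbon next to the aryl-bearing nitrogen.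

From these structures the forecaster reasoned that the methoxy group would push electron density through the triple bond onto C1. C1 should then be the nucleophilic end of the alkyne, and C8 should carry a partial positive charge. The forecaster assumed that the filled orbital of the alkyne would control the meeting with the empty orbital of the azide. That pairing should put C1 onto N7 and C8 onto N5. The reverse pairing was thought to be a mismatch of the charges in both partners. The forecaster judged that this electronic matching would outweigh having the methoxy group and the aryl ring on neighbouring ring positions. The forecaster expected that the methoxy-bearing carbon at substituted nitrogen path would have the lower barrier. It guessed a size for the gap as well.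

Unless something else is named, an energy here is an electronic energy at ωB97M-V/def2-TZVP on geometries from B3LYP-D3(BJ)/def2-SVP in the gas phase, and a barrier is counted from the complex of the two partners. The blind forecast that the methoxy-bearing carbon at substituted nitrogen path would have the lower barrier holds: the barrier in electronic energy above the complex of the two partners at ωB97M-V/def2-TZVP//B3LYP-D3(BJ)/def2-SVP in the gas phase on the methoxy-bearing carbon at terminal nitrogen path, 28.3 kcal/mol, is higher than that on the methoxy-bearing carbon at substituted nitrogen path, 25.1 kcal/mol. On the size of the gap, the blind forecast of 3.0 kcal/mol for the gap by which the methoxy-bearing carbon at substituted nitrogen path would lie below the other, both barriers taken in electronic energy above the complex of the two partners at ωB97M-V/def2-TZVP//B3LYP-D3(BJ)/def2-SVP in the gas phase, came out 0.2 kcal/mol too small, which counts as a hit. The methoxy-bearing carbon at substituted nitrogen path is favoured over the methoxy-bearing carbon at terminal nitrogen path, of the paths computed. Written as one difference between the two saddle points, the barrier in electronic energy above the complex of the two partners at ωB97M-V/def2-TZVP//B3LYP-D3(BJ)/def2-SVP in the gas phase of the methoxy-bearing carbon at terminal nitrogen path lies 3.2 kcal/mol above that of the methoxy-bearing carbon at substituted nitrogen path.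

Next, the saddle points themselves. Start with the distances across the forming bonds, the two pairs of atoms that have to close the ring. N5-C8 at the transition state of the methoxy-bearing carbon at substituted nitrogen path, 2.20 Å, and N7-C1, 2.22 Å, are about the same. Over on the other path, N7-C8 at the transition state of the methoxy-bearing carbon at terminal nitrogen path, 2.15 Å, is shorter than N5-C1, 2.31 Å.

Distance is one measure and bond order is another; for the second, bond orders are Wiberg bond orders in the IAO basis, at B3LYP-D3(BJ)/def2-SVP. At the transition state of the methoxy-bearing carbon at substituted nitrogen path, N7-C1 and N5-C8 are about equally far along. Setting the two saddle points side by side, the synchronicity at the transition state of the methoxy-bearing carbon at substituted nitrogen path, 1.00, is larger than that at the transition state of the methoxy-bearing carbon at terminal nitrogen path, 0.92. As for how far the forming bonds have come, the mean share of their change in bond order that the two forming bonds have made at the transition state of the methoxy-bearing carbon at substituted nitrogen path, 20%, and that at the transition state of the methoxy-bearing carbon at terminal nitrogen path, 20%, are about the same. Placed along the whole path, the transition state is early in both paths.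

Then the ring products at the end of each path. The reaction energy in electronic energy between the minima at the two ends of the path at ωB97M-V/def2-TZVP//B3LYP-D3(BJ)/def2-SVP in the gas phase on the methoxy-bearing carbon at substituted nitrogen path, -70.7 kcal/mol, is higher than that on the methoxy-bearing carbon at terminal nitrogen path, -74.4 kcal/mol.

One more pair of barriers for the notes. The calculation also has a barrier of 21.2 kcal/mol in electronic energy above the complex of the two partners at B3LYP-D3(BJ)/def2-SVP in the gas phase on the methoxy-bearing carbon at substituted nitrogen path. Beside it stands a barrier of 23.6 kcal/mol in electronic energy above the complex of the two partners at B3LYP-D3(BJ)/def2-SVP in the gas phase on the methoxy-bearing carbon at terminal nitrogen path.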